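`O=[C:2]1[CH2:7][C@:8](c2cccc(F)c2)(C(F)(F)F)[O:1]1>>O=[C:2]=[CH2:7].Fc1cccc([C:8](C(F)(F)F)=[O:1])c1`

`CC(=O)OC[C@:8]1(C(F)(F)F)[CH2:7][C:2](=O)[O:1]1>>CC(=O)OC[C:8](C(F)(F)F)=[O:1].O=[C:2]=[CH2:7]`

The pair shown is made of two reactions of a single class: from left to right as drawn, a [2+2] cycloreversion of a beta-lactone to a ketene and a carbonyl compound each time.

The single change between the two structures is the group on C8: a 3-fluorophenyl ring in the 3-fluorophenyl member, an acetoxymethyl group in the acetoxymethyl member. The left-hand side of each reaction is one molecule, a beta-lactone: a four-membered ring with an ester linkage inside it. The ring runs O1, C2, C7, C8 and back to O1. C2 bears the carbonyl oxygen, C7 is a methylene carbon, and C8 bears the trifluoromethyl group and the changed group. The right-hand side of each reaction is two molecules. One is ketene, built from C2 and C7, the identical molecule for both members. The other is a trifluoromethyl ketone with C8 as its carbonyl carbon and O1 as its carbonyl oxygen, and it carries the changed group. Two bonds break: C7-C8 and O1-C2. C7-C2 rises to a double bond, and C8-O1 rises to a double bond. The changed group sits directly on C8, an atom whose bonds change: a ring carbon on the left-hand side, the ketone's carbonyl carbon on the right-hand side. In the 3-fluorophenyl member, a ring carbon is bonded to C8, and the fluorine stands further off, meta to that carbon. In the acetoxymethyl member, a methylene carbon is bonded to C8, and the acetate oxygen on that methylene stands further off.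

Both reaction energies are defined alike: the difference between the separate, relaxed molecules of the two sides, with the left-hand side subtracted; lower means more negative or less positive, and a lower member is named only where the two differ by more than 1.0 kcal/mol; only the medium changes; the reaction energies stay electronic and at B3LYP-D3(BJ)/def2-SVP; the four numbers rest on the structures optimised in the gas phase.

The 3-fluorophenyl member's reaction energy in the gas phase amounts to 31.0 kcal/mol, the acetoxymethyl member's to 36.4 kcal/mol; the two differ by 5.4 kcal/mol, with the 3-fluorophenyl member the lower.

In a conductor-like polarizable continuum model of toluene, 31.3 kcal/mol is computed as the reaction energy of the 3-fluorophenyl member, 36.0 kcal/mol as that of the acetoxymethyl member: a difference of 4.7 kcal/mol, and the 3-fluorophenyl member lies lower.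

On paper, the acetoxymethyl member's reaction forwards and the 3-fluorophenyl member's backwards add up to an exchange, whose energy is the acetoxymethyl member's reaction energy less the 3-fluorophenyl member's.

On going from the gas phase to the conductor-like model of toluene the reaction energy of the 3-fluorophenyl member shifts by +0.3 kcal/mol, the one of the acetoxymethyl member by -0.4 kcal/mol; the difference reads +5.4 kcal/mol in the gas phase and +4.7 kcal/mol in the conductor-like model of toluene and so changes by 0.7 kcal/mol.

For this class the count runs over 170 pairs, which draw on 138 reactions: a pair's difference changes by a median of 0.2 kcal/mol, against 0.2 kcal/mol for a reaction energy alone, both as sizes; in eight pairs out of ten the change is 0.5 kcal/mol or less; ranking is possible in the gas phase for 136 pairs: in the conductor-like model of toluene the ranking comes out the same in 135, opposite in none, too close to call in 1; that count includes this pair.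

In the case of one more pair from this class, the difference in the gas phase is kept as the estimate in the conductor-like model of toluene, with 0.5 kcal/mol either way covering eight cases out of ten; the lower member stays the lower in 135 of 136 pairs that can be ranked; for a single reaction energy the median shift, 0.2 kcal/mol, is not above the 0.2 kcal/mol by which a difference changes; whether the continuum model is right in itself, these counts do not say.

This pair: a change of 0.7 kcal/mol in the difference, outside the 0.5 kcal/mol that covers eight pairs in ten; the 3-fluorophenyl member stays the lower member, in the gas phase and in the conductor-like model of toluene.

How often such an estimate holds was counted on some computed cases of the class; for further cases it may hold less often.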